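Look at what hangs on the ring atoms of `O=C[C:2]1=[CH:7][C@@H:9](c2ccccc2)[S:4](=O)(=O)[CH2:6]1`: an aldehyde group on C2, one hydrogen on C7, a phenyl group and one hydrogen on C9, two hydrogens on C6, and two oxygens on the sulfur S4. The step as drawn is `O=C[C:2]1=[CH:7][C@@H:9](c2ccccc2)[S:4](=O)(=O)[CH2:6]1>>O=C[C:2](/[CH:7]=[CH:9]/c1ccccc1)=[CH2:6].O=[S:4]=O`. As drawn, from left to right, this step is a cheletropic loss of sulfur dioxide from a 3-sulfolene to a diene. The starting material has a five-membered ring made of C2, C7, C9, S4 and C6. Its one ring double bond runs between C2 and C7, so the aldehyde group sits directly on an alkene carbon. C9 is a stereocentre as drawn, joined to the phenyl group, to the sulfur and to C7. C6 is a methylene group between S4 and C2. The sulfur is a sulfone sulfur, held in the ring by its bonds to C9 and C6. The two carbons on the sulfur are different: C9 carries the phenyl group, while C6 carries two hydrogens. The aldehyde group and the phenyl group stand on C2 and C9, with C7 between them. In this step C9-S4 breaks and C6-S4 breaks, and the sulfur leaves with its two oxygens as `O=S=O`. C9-C7 rises to a double bond, C2-C6 rises to a double bond, and C7-C2 drops to a single bond. The ring is gone in `[CH2:6]=[C:2](C=O)/[CH:7]=[CH:9]/c1ccccc1`, an open-chain diene: C6 is now a terminal methylene on C2, and the new double bond at C9 carries the phenyl group, trans to C2 as drawn. Geometries from B3LYP-D3(BJ)/def2-SVP; on them electronic energies in the gas phase, barriers from the reactant at its lowest located minimum. 14.2 kcal/mol at B3LYP/def2-SVP, 15.7 kcal/mol at B3LYP-D3(BJ)/def2-SVP: this step's barrier moves by +1.5 kcal/mol between the two. The 477 steps of its class computed alike show 0.0 kcal/mol in the median for that change, eight of ten between -1.0 kcal/mol and +1.1 kcal/mol: this step lies over the upper end of that span. The class's median move, 0.0 kcal/mol, is small: what counts on a next step of this class computed alike is the allowance: the barrier at B3LYP/def2-SVP with the median added came within 1.1 kcal/mol of the barrier at B3LYP-D3(BJ)/def2-SVP in eight of ten or more of these steps. This step's own sum, 14.2 kcal/mol, misses its barrier at B3LYP-D3(BJ)/def2-SVP by 1.5 kcal/mol: more than the allowance. With the geometries unchanged, a better level, ωB97M-V/def2-TZVP, gives this step a barrier of 29.9 kcal/mol.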